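An ethyl group and a para-bromophenyl group share one ring carbon in the step you have in front of you: `CC[C@:8]1(c2ccc(Br)cc2)[CH2:7][C:9](=O)[O:2]1>>CC[C:8](c1ccc(Br)cc1)=[O:2].O=[C:9]=[CH2:7]`. The step drawn here, read from left to right, is a [2+2] cycloreversion of a beta-lactone to a ketene and a carbonyl compound.

What do you find on the left? One molecule, built on a four-membered ring of three carbons and one oxygen. The carbon with the two groups is C8, and you can see at once that it carries no hydrogen; it is also drawn with a defined configuration. Next to it lies C7, a plain methylene with two hydrogens. C9 is the carbonyl carbon of the ring, with its own oxygen outside the ring, and O2 is the ring oxygen.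

And on the right? Two molecules. One is the ketone `CC[C:8](=[O:2])c1ccc(Br)cc1`, whose carbonyl group is made of C8 and O2, and this ketone has no stereocentre. The other is the ketene `[CH2:7]=[C:9]=O`, where C7 is the methylene end and C9 is the carbon that bears the oxygen.

Which bonds are gone? Two bonds break: C7-C8 and O2-C9. Which bonds are new? None of them joins atoms that were apart on the left. C8-O2 rises to a double bond. C7-C9 rises to a double bond as well.

In this class one molecule becomes two; geometries, harmonic frequencies and energies are all computed at B3LYP-D3(BJ)/def2-SVP in the gas phase; both reaction energies are differences between the separate, relaxed molecules of the two sides, product side less reactant side. A correction of -4.8 kcal/mol leads from this step's reaction energy of 25.6 kcal/mol in electronic energy to 20.8 kcal/mol with zero-point energy. Zero-point energy is what vibrations hold even at absolute zero; where one molecule splits, some of its vibrations turn into translation and rotation of the two parts, which takes from the product side's zero-point energy. Over 8,144 computed steps of every class in which one molecule becomes two (up to 24 non-hydrogen atoms), the middle one of the corrections is -3.8 kcal/mol; four in five stay between -5.0 kcal/mol and -2.4 kcal/mol; a step of an unknown class can go by this: take 3.8 kcal/mol off its electronic reaction energy, give or take 1.4 kcal/mol. Counting this class alone, 167 steps give a median correction of -5.1 kcal/mol, four in five between -5.8 kcal/mol and -4.6 kcal/mol; this step lies inside that range. The finer rule puts the reaction energy with zero-point energy of a further step of the class at its electronic reaction energy less 5.1 kcal/mol, margin 0.7 kcal/mol, as far as that range reaches from the median; the two margins come from how far the corrections scatter; the error of the level itself is in neither. For this step the count of molecules alone leads to 21.8 kcal/mol, the calculation to 20.8 kcal/mol: a gap of 1.0 kcal/mol, inside the count's margin of 1.4 kcal/mol. The class's rule on this step: 25.6 kcal/mol less 5.1 kcal/mol gives 20.5 kcal/mol, 0.3 kcal/mol from the computed 20.8 kcal/mol, inside the class's margin of 0.7 kcal/mol; here the class's rule comes nearer.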